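Bonds to make and break, reading `C[CH2:6][N:7]1[C@H](CO)[CH2:4]1>>C[CH-:6][N+:7]1=[CH:4][C@H]1CO.[H][H]`: H6-H4 gets made, C6-H6 and C4-H4 get broken. In this step, as in every member of its class, a hydrogen-hydrogen bond forms, two carbon-hydrogen bonds break and a carbon-nitrogen single bond becomes a double bond; the members are steps that start from one molecule, all from two public data sets and recomputed here. The sorting looks at the changing bonds and at which of them share an atom, at nothing beyond in the molecule; the members hold up to 7 non-hydrogen atoms.

The reactant is an aziridine: a three-membered ring of N7, C4 and a third carbon. N7 carries an ethyl group. C6 is the methylene carbon of that ethyl group, bonded to N7 and to a methyl group, and it holds H6 and one other hydrogen. C4 is the methylene carbon of the ring, holding H4 and one other hydrogen. The third ring carbon has no label; it is the stereocentre, with a hydroxymethyl group and one hydrogen on it. Worth remembering: C6 and C4 are both bonded to N7, one outside the ring and one inside it. H6 and H4 start out on these two different carbons, and they leave as dihydrogen, the second product. New in the other product: N7 bears a formal positive charge and a drawn double bond to C4, which now holds one hydrogen, while C6 bears a formal negative charge and holds its methyl group and one hydrogen.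

Barriers from the minimum at the reactant end of the path, in electronic energy, in the gas phase, on geometries optimised at B3LYP-D3(BJ)/def2-SVP. The barrier of this step: 91.8 kcal/mol at M06-2X/def2-TZVP; 92.3 kcal/mol at ωB97M-V/def2-TZVP; the move, +0.5 kcal/mol. Over 49 steps of the class, computed alike, that change has a median of +0.1 kcal/mol; its middle eight tenths run from -0.5 kcal/mol to +0.5 kcal/mol: this step lies at the upper edge of that span. In the median the class hardly moves, by +0.1 kcal/mol: what matters is the allowance; take the barrier at M06-2X/def2-TZVP of a next step computed alike and add the median of its class; the barrier at ωB97M-V/def2-TZVP should lie within 0.6 kcal/mol of that: of the steps counted, eight of ten or more bear that out. Taken as it is, this step's barrier at M06-2X/def2-TZVP misses the one at ωB97M-V/def2-TZVP by 0.5 kcal/mol; with the median added the sum reads 91.9 kcal/mol and misses by 0.4 kcal/mol: within the allowance. The 49 steps counted include this step.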